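`O=[N+]([O-])c1ccc(-c2cc[c:2](-[c:8]3[n:9][o:1][c:5](=O)[o:6]3)cc2)cc1>>O=[C:5]=[O:1].O=[N+]([O-])c1ccc(-c2cc[c:2]([N:9]=[C:8]=[O:6])cc2)cc1`

`O=[c:5]1[o:1][n:9][c:8](-[c:2]2ccc(C3CC3)cc2)[o:6]1>>O=[C:5]=[O:1].c1c[c:2]([N:9]=[C:8]=[O:6])ccc1C1CC1`

Taken from left to right as drawn, the one reaction is a loss of carbon dioxide from a dioxazolone to an isocyanate (the Lossen type) and so is the other.

The 4-nitrophenyl member and the cyclopropyl member start from the same five-membered ring of C8, N9, O1, C5 and O6, with a carbonyl oxygen on C5, and in both that ring is attached through C8 to C2 of a benzene ring. One molecule stands on the left-hand side of each reaction. Two stand on the right-hand side of each: carbon dioxide, made up of C5, O1 and the carbonyl oxygen, and an isocyanate, in which C2 carries the chain of N9, C8 and O6.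

The right-hand side has one new bond, C2-N9. Three bonds of the left-hand side are gone: C2-C8, N9-O1 and C5-O6. C8-O6 rises to a double bond in the isocyanate, and O1-C5 rises to a double bond in the carbon dioxide.

The one group changed is the substituent on the benzene ring: a 4-nitrophenyl group in the 4-nitrophenyl member, a cyclopropyl ring in the cyclopropyl member. None of its bonds changes, and the ring carbon carrying it is neither C2 nor a neighbour of C2. That carbon stands opposite C2 on both sides, with the five-membered ring across from it on the left-hand side and N9 of the isocyanate on the right-hand side.

Right-hand side less left-hand side, taken between the separate, relaxed molecules of the two sides: that is either member's reaction energy; neither kind of energy has structures of its own: structures and harmonic frequencies are those of B3LYP-D3(BJ)/def2-SVP; a difference of 1.0 kcal/mol or less is too close to call; above that, the lower reaction energy is the more negative or less positive one; what is compared throughout is the reaction energy at B3LYP-D3(BJ)/def2-SVP in the gas phase; in the free energies the temperature is 298.15 K and each molecule is an ideal gas at 1 atm; one molecule ends as two in both reactions: translation and rotation are gained at the cost of vibration, a gain of entropy that the free energy counts and the electronic energy does not.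

In electronic energy the 4-nitrophenyl member shows a reaction energy of -41.6 kcal/mol, the cyclopropyl member one of -39.9 kcal/mol: a difference of 1.7 kcal/mol, and the 4-nitrophenyl member lies lower.

Taken in free energy, the reaction energy is -55.6 kcal/mol in the 4-nitrophenyl member's case and -54.2 kcal/mol in the cyclopropyl member's; the difference comes to 1.4 kcal/mol, and the lower value belongs to the 4-nitrophenyl member.

The difference, the cyclopropyl member's reaction energy less the 4-nitrophenyl member's, is itself a reaction energy: that of a formal exchange, the cyclopropyl member's reaction run forwards and the 4-nitrophenyl member's run backwards.

On going from electronic energy to free energy the reaction energy of the 4-nitrophenyl member shifts by -14.0 kcal/mol, the one of the cyclopropyl member by -14.3 kcal/mol; the difference reads +1.7 kcal/mol in electronic energy and +1.4 kcal/mol in free energy and so changes by 0.3 kcal/mol.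

Within the class (269 counted pairs from 190 reactions), 0.3 kcal/mol is the median size of a difference's change, 14.1 kcal/mol that of a reaction energy's shift; in eight pairs out of ten the change is 0.6 kcal/mol or less; a lower member is named in electronic energy in 104 pairs; in free energy that member stays lower in 93, gives way in none, and the call is too close in 11; this pair was itself counted.

If a further pair from the class is to be judged, the difference in free energy can be put equal to the one in electronic energy, a rule that is off by 0.6 kcal/mol or less eight times out of ten; the ranking is kept in 93 of 104 ranked pairs; single reaction energies are shifted at least twice as much, 14.1 kcal/mol against 0.3 kcal/mol in the median; the counts compare one setting with the other and give no verdict on the harmonic treatment.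

The rule, applied to this pair, misses by 0.3 kcal/mol, within the 0.6 kcal/mol allowed; in electronic energy as in free energy, the lower reaction energy belongs to the 4-nitrophenyl member.

How often such an estimate holds was counted on some computed cases of the class; for further cases it may hold less often.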